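Start with the groups on and next to the reacting atoms, because you can read those straight from the drawing. Here is the reaction as drawn: `C/[CH:4]=[N+:2](/C)[O-:9].CCN=[C:1]=[S:5]>>CC/N=[C:1]1/[C@H:4](C)[N:2](C)[O:9][S:5]1`. On the nitrone, C4 carries a hydrogen and a methyl group and is double-bonded to N2. N2 carries another methyl group and O9, with a positive formal charge on N2 and a negative one on O9. On the isothiocyanate, C1 is double-bonded to S5 and also to the nitrogen that carries the ethyl group.

Which bonds change? Two bonds form: C4-C1 and O9-S5. C4-N2 drops to a single bond, and so does C1-S5. The ethyl group stays on its nitrogen, and that nitrogen stays double-bonded to C1. The product holds a five-membered ring.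

As drawn, from left to right, this step is a 1,3-dipolar cycloaddition of a nitrone to an isothiocyanate. This way round at the carbon-sulfur double bond is one of several ways in which these two partners could add: at either double bond of the isothiocyanate group, and either way round at each; calculation alone does not settle which way such partners take in an experiment.

So what is open? How high is the barrier? From which point do you count it? What happens to the number when you change the level? And where does the step end in energy?

Fix your terms before you quote anything: unless something else is named, barriers are counted from the separated molecules and given in electronic energy, in the gas phase, at ωB97M-V/def2-TZVP//B3LYP-D3(BJ)/def2-SVP. How high is it, then? The calculation finds a barrier that comes to 21.0 kcal/mol above the separated molecules, in electronic energy at ωB97M-V/def2-TZVP//B3LYP-D3(BJ)/def2-SVP in the gas phase.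

From where did that count start? From the separated molecules. You can also start elsewhere, because the two partners form a complex, a minimum at the reactant end of the path. Start the count there and the same saddle point carries a barrier that comes to 24.3 kcal/mol above the complex of the two partners, in electronic energy at ωB97M-V/def2-TZVP//B3LYP-D3(BJ)/def2-SVP in the gas phase. How far apart do the two starting points lie? Counted from the complex of the two partners the barrier in electronic energy at B3LYP-D3(BJ)/def2-SVP in the gas phase is 5.0 kcal/mol higher than counted from the separated molecules. The depth of the complex is no sharp number here: in a double-zeta basis close partners borrow each other's basis functions, and that lowers both the complex and the transition state by a few kcal/mol against the separated molecules.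

Now keep the geometries and change only the level. What comes out at each one? On the geometries optimised at B3LYP-D3(BJ)/def2-SVP, the saddle point's and those of the minima on both sides, the barrier in electronic energy above the separated molecules in the gas phase comes to 15.6 kcal/mol at B3LYP-D3(BJ)/def2-SVP, 20.3 kcal/mol at B3LYP-D3(BJ)/def2-TZVP, 17.2 kcal/mol at M06-2X/6-31G(d), 21.7 kcal/mol at ωB97X-D/6-311+G(d,p) and 21.0 kcal/mol at ωB97M-V/def2-TZVP.

How large is each shift against the geometry's own level? Take them one at a time. First, in electronic energy in the gas phase, the change from B3LYP-D3(BJ)/def2-SVP to B3LYP-D3(BJ)/def2-TZVP//B3LYP-D3(BJ)/def2-SVP raises the barrier, counted from the separated molecules, by 4.7 kcal/mol. Next, in electronic energy in the gas phase, the change from B3LYP-D3(BJ)/def2-SVP to M06-2X/6-31G(d)//B3LYP-D3(BJ)/def2-SVP raises the barrier, counted from the separated molecules, by 1.6 kcal/mol. Then, in electronic energy in the gas phase, the change from B3LYP-D3(BJ)/def2-SVP to ωB97X-D/6-311+G(d,p)//B3LYP-D3(BJ)/def2-SVP raises the barrier, counted from the separated molecules, by 6.1 kcal/mol.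

And where does the step lead, once the ring has closed? The step shows a reaction energy that comes to 7.1 kcal/mol between the minima at the two ends of the path, in electronic energy at B3LYP-D3(BJ)/def2-SVP in the gas phase. The path has a reaction energy that comes to 0.1 kcal/mol between the minima at the two ends of the path, in electronic energy at ωB97M-V/def2-TZVP//B3LYP-D3(BJ)/def2-SVP in the gas phase.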